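`N#Cc1cccc([C@H:10]2[CH:3]=[CH:4][CH2:11][CH:6]=[CH:9]2)c1`

Which bonds have to be made and broken among H10, H11, C10 and C11 in `N#Cc1cccc([C@H:10]2[CH:3]=[CH:4][CH2:11][CH:6]=[CH:9]2)c1>>N#Cc1cccc(-[c:10]2[cH:3][cH:4][cH:11][cH:6][cH:9]2)c1.[H][H]`?

The step drawn here, read from left to right, is a loss of dihydrogen from a cyclohexa-1,4-diene to an arene.

What is the molecule on the left? It is a six-membered carbon ring with two double bonds, joined by a single bond to a benzene ring. That benzene ring carries a cyano group, meta to the link between the rings.

What sits at the reacting atoms? C10 is the ring carbon at the link, and it carries H10 as its one hydrogen. C11 lies between C4 and C6, and it carries H11 and one further hydrogen. The double bonds of the diene are C3-C4 and C6-C9.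

What stands on the right? There are two molecules: the dihydrogen H10-H11 and a pair of benzene rings joined by a single bond, one of them with the cyano group.

Which bonds are new and which are gone? H10-H11 is the new bond, between the two hydrogens. H10-C10 breaks, and C11-H11 breaks.

What becomes of the bonds in the ring? C10-C3, C10-C9, C4-C11 and C11-C6, drawn single on the left, gain double-bond character. C3-C4 and C6-C9, drawn double on the left, are ring bonds of the arene on the right.

All energies are electronic energies in the gas phase; the two levels differ in how the energy is computed, not in the structures: the geometries are those of B3LYP-D3(BJ)/def2-SVP; a reaction energy is the difference between the separate, relaxed molecules of the two sides.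

This step's reaction energy is -4.9 kcal/mol at B3LYP-D3(BJ)/def2-SVP and -1.4 kcal/mol at ωB97M-V/def2-TZVP: a shift of +3.5 kcal/mol.

In this class, with 117 steps counted, shifts run from +2.3 kcal/mol to +3.5 kcal/mol in eight cases of ten, with a median of +2.7 kcal/mol; among those counted, this step lies at the upper end of that span.

With a further step of this class in hand, the class's rule gives that step's reaction energy at ωB97M-V/def2-TZVP as the one at B3LYP-D3(BJ)/def2-SVP plus 2.7 kcal/mol; 0.8 kcal/mol is the margin (how far that span reaches from its median); the margin is on the shift between the two levels alone, not on how accurate either level is.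

For this step the rule yields -4.9 kcal/mol plus 2.7 kcal/mol, that is -2.2 kcal/mol; the calculation at ωB97M-V/def2-TZVP has -1.4 kcal/mol, 0.8 kcal/mol away, inside the margin.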